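`CCC[C@H:7]1[CH2:1][C:5](=O)[O:6]1>>CCC[CH:7]=[CH2:1].O=[C:5]=[O:6]`

`O=C(C(F)(F)F)[C@@H:7]1[CH2:1][C:5](=O)[O:6]1>>O=[C:5]=[O:6].O=C(C(F)(F)F)[CH:7]=[CH2:1]`

Each of the two reactions drawn here, read from left to right, is a loss of carbon dioxide from a beta-lactone ([2+2] cycloreversion to an alkene).

The ring and its changes are common to the propyl member and the trifluoroacetyl member. Each reactant is a beta-lactone, a four-membered ring of three carbon atoms and one oxygen atom. Around that ring, the ring oxygen O6 is bonded to the carbonyl carbon C5, C5 to the methylene carbon C1, C1 to C7, and C7 back to O6; C5 also carries a doubly bonded exocyclic oxygen, and C7 carries one hydrogen. In both reactions C1-C5 and C7-O6 break, and no bond forms between atoms that were apart. The ring opens into two fragments. C1-C7 rises to a double bond, and O6-C5 rises to a double bond. The members differ in the one group on C7, an atom that loses its bond to O6: the propyl member has a straight three-carbon chain there, and the trifluoroacetyl member has a ketone carbonyl carbon attached to C7 and bearing a trifluoromethyl group. That group stays on C7 throughout. One product of both is carbon dioxide, built from C5, O6 and the exocyclic oxygen. The other product is an alkene with C1 as its methylene end: a terminal alkene of five carbon atoms for the propyl member, and a vinyl ketone bearing the trifluoromethyl group for the trifluoroacetyl member.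

No lower barrier is named where the two lie within 1.0 kcal/mol; both media use one set of geometries, optimised in the gas phase; the kind of energy and the level stay the same throughout: electronic energy, at B3LYP-D3(BJ)/def2-SVP; a barrier means, for both members, the height above the reactant at its lowest located minimum.

In the gas phase the calculation gives 36.0 kcal/mol for the propyl member and 39.3 kcal/mol for the trifluoroacetyl member; the propyl member's is the lower by 3.3 kcal/mol.

The propyl member's barrier stands at 34.5 kcal/mol and the trifluoroacetyl member's at 39.8 kcal/mol in a conductor-like polarizable continuum model of toluene; the propyl member's is the lower by 5.3 kcal/mol.

Set against the gas phase, the conductor-like model of toluene moves the propyl member's barrier by -1.5 kcal/mol and the trifluoroacetyl member's by +0.5 kcal/mol; taken as the trifluoroacetyl member's barrier less the propyl member's, the gap is +3.3 kcal/mol in the gas phase and +5.3 kcal/mol in the conductor-like model of toluene, a move of 2.0 kcal/mol.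

Among 196 counted pairs that 106 reactions of the class form, barriers move by 2.2 kcal/mol in the median, gaps by 0.8 kcal/mol, each taken without its sign; in eight of ten pairs the gap moves by 1.6 kcal/mol at most; among the 151 pairs with a called gap in the gas phase the order is the same in the conductor-like model of toluene for 145, the other way round for none and too close to call for 6; this pair is one of those counted.

When a further pair of the class is taken up, what the gap is in the gas phase serves as the estimate in the conductor-like model of toluene, and eight of ten stay within 1.6 kcal/mol of that; the barriers themselves move at least twice as far: 2.2 kcal/mol in the median against 0.8 kcal/mol; the 1.6 kcal/mol comes from the spread of the gaps' moves and says nothing of the error of the continuum model.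

This pair's own move of the gap, 2.0 kcal/mol, lies beyond the 1.6 kcal/mol that covers eight cases of ten; the order of the two holds, with the propyl member the lower in the gas phase as in the conductor-like model of toluene.

How often such an estimate holds was counted on some computed cases of the class; for further cases it may hold less often.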